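`[CH:6]#[N+:5][NH-:8].COc1ccc(N(C)[C:9]#[N:3])cc1`

Two bonds have to be made in this step, C6-N3 and N8-C9: `[CH:6]#[N+:5][NH-:8].COc1ccc(N(C)[C:9]#[N:3])cc1>>COc1ccc(N(C)[c:9]2[nH:8][n:5][cH:6][n:3]2)cc1`. As drawn, from left to right, this step is a 1,3-dipolar cycloaddition of a nitrile imine to a cyano group.

Start with the small partner. C6 carries one hydrogen and is triply bonded to N5, which bears the formal plus charge, and N8 holds a hydrogen and the formal minus charge. In the other partner, C9 and N3 are the carbon and nitrogen of the cyano group. C9 sits on a nitrogen that also bears a methyl group and a benzene ring, and a methoxy group stands para on that ring. Nothing in the drawing has to break outright. The links C6-N5, N5-N8 and N3-C9 all remain in the product, and the two new bonds close a ring of five atoms, running C9, N8, N5, C6, N3.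

The saddle point and the minima on both sides were optimised at B3LYP-D3(BJ)/def2-SVP, and at the saddle point the reacting atoms form a ring of five atoms. Every other level here is a single-point energy on those same structures. How high is the barrier on the way to that ring? And how far does the number shift from one level to another? Unless the sentence names something else, read every energy as electronic energy at B3LYP-D3(BJ)/def2-SVP in the gas phase and every barrier as measured from the separated molecules.

Take the shifts before the barriers, beginning with the level that keeps the basis set of the geometry. Set against B3LYP-D3(BJ)/def2-SVP, PBE0-D3(BJ)/def2-SVP//B3LYP-D3(BJ)/def2-SVP moves the barrier, counted from the separated molecules, by 0.3 kcal/mol: the two values count as about the same; both barriers are in electronic energy in the gas phase. The next level changes both the functional and the basis set. Set against B3LYP-D3(BJ)/def2-SVP, M06-2X/6-31G(d)//B3LYP-D3(BJ)/def2-SVP raises the barrier, counted from the separated molecules, by 2.3 kcal/mol; both barriers are in electronic energy in the gas phase. The third level also changes both. Set against B3LYP-D3(BJ)/def2-SVP, ωB97X-D/6-311+G(d,p)//B3LYP-D3(BJ)/def2-SVP raises the barrier, counted from the separated molecules, by 3.2 kcal/mol; both barriers are in electronic energy in the gas phase.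

Now for the figures a chemist would write in the notebook. The starting value is a barrier of 6.6 kcal/mol above the separated molecules, in electronic energy at B3LYP-D3(BJ)/def2-SVP in the gas phase. Going through the levels in the same order, the next entry is a barrier of 6.3 kcal/mol above the separated molecules, in electronic energy at PBE0-D3(BJ)/def2-SVP//B3LYP-D3(BJ)/def2-SVP in the gas phase. Then comes a barrier of 8.9 kcal/mol above the separated molecules, in electronic energy at M06-2X/6-31G(d)//B3LYP-D3(BJ)/def2-SVP in the gas phase. The final entry is a barrier of 9.8 kcal/mol above the separated molecules, in electronic energy at ωB97X-D/6-311+G(d,p)//B3LYP-D3(BJ)/def2-SVP in the gas phase.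

What about the far end of the step, where the finished ring stands against the two starting molecules? The geometry's own level has a reaction energy that comes to -85.6 kcal/mol between the separate, relaxed molecules of the two sides, in electronic energy at B3LYP-D3(BJ)/def2-SVP in the gas phase. The next entry is a reaction energy that comes to -96.7 kcal/mol between the separate, relaxed molecules of the two sides, in electronic energy at PBE0-D3(BJ)/def2-SVP//B3LYP-D3(BJ)/def2-SVP in the gas phase. After that comes a reaction energy that comes to -92.0 kcal/mol between the separate, relaxed molecules of the two sides, in electronic energy at M06-2X/6-31G(d)//B3LYP-D3(BJ)/def2-SVP in the gas phase. The notebook closes with a reaction energy that comes to -88.2 kcal/mol between the separate, relaxed molecules of the two sides, in electronic energy at ωB97X-D/6-311+G(d,p)//B3LYP-D3(BJ)/def2-SVP in the gas phase.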